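Nothing about the connectivity differs across this step: every bond at the start is still there at the end, and both ends are drawn alike.

`[N:1]1([C@H]2CC[C@@H](CC2)C(CC)(C)C)[CH2:5][CH2:7][CH:2]([CH2:6][CH2:3]1)[C@@H:4]1C(=O)Nc2c1cccc2`

The moving part is the saturated ring, read as C5-C7-C2-C6-C3-N1, with N1 bonded back to C5 to shut it. N1 carries a cyclohexane ring, and the far carbon of that ring holds a tertiary alkyl group. C2 sits across the ring from N1 and carries C4, a ring carbon of a lactam fused to a benzene ring. What happens here is a piperidine ring moving out of its chair. The forecast comes first, blind, and the calculation follows it. The neural network potential OrbMol v2 supplied both energies and geometries.

The forecaster began from the parent carbocycle and its familiar climb from chair to a half-chair-like crest, then reasoned that swapping a ring carbon for nitrogen shortens the bonds there and removes an axial hydrogen, softening the torsions around N1 without much changing the pathway. It next looked at the cyclohexyl group on N1, equatorial in the chair, and judged that eclipsing at the crest around C3, C6, C5 and C7 would push this group against neighbouring hydrogens and add only a little to the climb. The large lactam-fused group on C2 got its own thought: N1 and C2 lie across the ring from each other, so in the twist-boat both substituents could take roomy pseudo-equatorial positions and avoid a flagpole clash if the twist was well chosen. That led the forecaster to price the end form about like the parent's, perhaps slightly above it. The remote tertiary alkyl group was dismissed as a spectator. The lactam hydrogen might lean towards the nitrogen lone pair in a boat-like geometry, but the reach looked poor and the gain small, and a flexible nitrogen pyramid was credited with relieving a little strain. The final call was a barrier near the parent's and a twist-boat sitting well above the chair.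

Now for the calculated path. A chair stands at the start and a twist-boat at the end. In the chair, C4 on C2 is equatorial. The potential aims to copy ωB97M-V/def2-TZVPD. In the chair the total pucker of the ring is 0.53 Å, at the top 0.51 Å, in the twist-boat 0.76 Å. The angle sum at N1 reads 350° at the top, against about 345° in the chair and about 340° in the twist-boat. Gas-phase electronic energy is meant, counted from the first minimum. Climbing out takes an 11.4 kcal/mol barrier. The path began from one starting conformer. The second minimum sits 3.8 kcal/mol above the first. That leaves 7.6 kcal/mol for the reverse step.

Time to score the forecast. The guess for the barrier, 10.3 kcal/mol, ended up 1.1 kcal/mol too low. On the end minus the start the forecaster said 5.6 kcal/mol, which is 1.8 kcal/mol too high. Other ways out of this chair, and the other chair, were not computed.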